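`CC(C)(C)[C:5](=[CH2:1])[CH2:7][N+:6](C)(C)[O-:3]>>CC(C)(C)[C:5]([CH2:1][O:3][N:6](C)C)=[CH2:7]`

`CCC(=O)[C:5](=[CH2:1])[CH2:7][N+:6](C)(C)[O-:3]>>CCC(=O)[C:5]([CH2:1][O:3][N:6](C)C)=[CH2:7]`

Read from left to right, both reactions drawn here are of one class: each is a [2,3]-Meisenheimer rearrangement of an allylic amine oxide.

One group separates the two structures: the tert-butyl member has a tert-butyl group on C5, and the propanoyl member has a propanoyl group on that same atom, joined through its carbonyl carbon. Each starting molecule is an amine oxide. N6 bears two methyl groups and a formal positive charge, O3 is bonded to N6 and bears a formal negative charge, and C7 joins N6 to C5. C5 is doubly bonded to C1, a terminal methylene carbon, which makes the third substituent on nitrogen an allyl group. In both reactions the C1-O3 bond forms and the C7-N6 bond breaks. In the same step, C1-C5 drops to a single bond and C5-C7 rises to a double bond. The changed group sits directly on C5, the atom shared by those two bonds, and no bond to the group itself forms or breaks. Each product is a neutral hydroxylamine ether: O3 joins N6 to C1, N6 bears its two methyl groups, and C5 carries the tert-butyl or propanoyl group and is doubly bonded to C7, now a terminal methylene carbon.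

For either member a barrier is the height above the reactant at its lowest located minimum; two barriers that lie 1.0 kcal/mol or less apart count as too close to call; every barrier below is an electronic energy in the gas phase; the energies at both levels rest on the geometries optimised at B3LYP-D3(BJ)/def2-SVP.

At B3LYP-D3(BJ)/def2-SVP the calculation gives 14.3 kcal/mol for the tert-butyl member and 10.0 kcal/mol for the propanoyl member; the propanoyl member's is the lower by 4.3 kcal/mol.

The barriers at ωB97M-V/def2-TZVP are 23.9 kcal/mol for the tert-butyl member and 17.3 kcal/mol for the propanoyl member: the two lie 6.6 kcal/mol apart, and the propanoyl member has the lower barrier.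

Between B3LYP-D3(BJ)/def2-SVP and ωB97M-V/def2-TZVP the two barriers move by +9.6 kcal/mol (the tert-butyl member) and +7.3 kcal/mol (the propanoyl member); the gap between the two, counted as the propanoyl member's barrier less the tert-butyl member's, changes from -4.3 kcal/mol to -6.6 kcal/mol, by 2.3 kcal/mol.

Among 196 counted pairs that 103 reactions of the class form, the same change of level moves a barrier by 10.5 kcal/mol in the median and a pair's gap by 1.1 kcal/mol, sizes without sign; eight of ten gaps move by 2.6 kcal/mol or less; of the 110 pairs whose gap is called at B3LYP-D3(BJ)/def2-SVP, the order at ωB97M-V/def2-TZVP is the same in 96, the reverse in none and too close to call in 14; this pair is among those counted.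

If a further pair of this class is in question, the gap at ωB97M-V/def2-TZVP is estimated as the gap at B3LYP-D3(BJ)/def2-SVP, plus or minus 2.6 kcal/mol in eight cases of ten; a barrier by itself moves by 10.5 kcal/mol in the median, at least twice as far as a gap (1.1 kcal/mol); these numbers are on the change of level alone, not on how true either level is.

This pair's gap moves by 2.3 kcal/mol, within the allowance of 2.6 kcal/mol; the pair's order holds: the propanoyl member has the lower barrier at B3LYP-D3(BJ)/def2-SVP and at ωB97M-V/def2-TZVP.

How often such an estimate holds was counted on some computed cases of the class; for further cases it may hold less often.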